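I start with the drawing of the step, `[BH3-:4][NH3+:8].FC(F)(F)[C:5](c1ccoc1)=[O:2]>>[BH2:4][NH2:8].FC(F)(F)[C@H:5](c1ccoc1)[OH:2]`, and look first at which groups sit on the reacting atoms. On the left, `[BH3-:4][NH3+:8]` has boron B4 joined directly to nitrogen N8. B4 carries three hydrogens, and one of them is H4. N8 also carries three hydrogens, and one of them is H8. As drawn, B4 has a formal negative charge and N8 a formal positive charge. Its partner, `[O:2]=[C:5](c1ccoc1)C(F)(F)F`, is a ketone. The carbonyl carbon C5 is double-bonded to O2 and carries two carbon groups: a trifluoromethyl group and a furan ring. The three fluorines therefore sit on the carbon next to C5. The furan is a ring of five atoms, four carbons and one oxygen. Its point of attachment is separated from the ring oxygen by one ring carbon on the shorter way round. As drawn, from left to right, this step is a transfer of two hydrogens from an amine borane to a carbonyl group.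

Now for the bonds, working through each hydrogen in turn. H4 starts on boron and ends on carbon: B4-H4 breaks and H4-C5 forms. H8 starts on nitrogen and ends on oxygen: H8-N8 breaks and H8-O2 forms. That makes two bonds that form and two that break, all in the same step, with one hydrogen going to each end of the carbonyl group. C5-O2 drops to a single bond. In the drawing of the product, `[OH:2][C@@H:5](c1ccoc1)C(F)(F)F`, C5 has four neighbours instead of three: O2, the former H4, the trifluoromethyl group and the furan ring. These are four different groups, so C5 is a stereocentre, and the product is drawn as one mirror form. O2 now carries the former H8, which makes it a hydroxyl group on C5. The trifluoromethyl group and the furan ring come through the step as drawn at the start. The other product, `[BH2:4][NH2:8]`, keeps B4 joined to N8, with two hydrogens on each of these atoms, and both atoms are drawn neutral.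

A bond's progress is the share made of its change in Wiberg bond order from end to end of the path; the energies, electronic, in the gas phase, at B3LYP-D3(BJ)/def2-SVP, count from the complex of the two partners. The barrier comes to 8.2 kcal/mol, the reaction energy to -19.2 kcal/mol. At the saddle point H8-O2 measures 1.40 Å (bond order 0.26), H4-C5 measures 1.42 Å (bond order 0.39), H8-N8 measures 1.13 Å (bond order 0.63) and B4-H4 measures 1.36 Å (bond order 0.52). 36%: so far, on the mean, the four forming and breaking bonds have come at the saddle point; over 235 steps of the class, computed alike, the median is 38%, and the middle eight tenths run from 34% to 40%: this step lies inside that span. Cut in two at their median reaction energy, -17.5 kcal/mol, these steps part so: the more downhill half has its saddle points at a median of 36%, the other half at 39%: in this class the bonds have come less far at the saddle points of the more downhill steps; this step is of the more downhill half. Beside two other classes computed alike, from the most downhill on, each with its median reaction energy and the median of how far the bonds have come at its saddle points: a 1,3-dipolar cycloaddition of a nitrile imine to an alkyne, 163 steps: -107.9 kcal/mol, 15%; this step's class, 235 steps: -17.5 kcal/mol, 38%; an addition of a carboxylic acid to a carbodiimide over a ring of six, giving the O-acylisourea, 47 steps: -5.9 kcal/mol, 48%. In this step's class the bonds have come within 4 points of the class's median in eight of ten or more of the steps: so much to allow for on a next step of the class; less far the more downhill that next step is.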